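Read from left to right, `C[C:6]([CH3:3])=[CH:2][N-:8][N+:7]#[C:5]c1cccc([N+](=O)[O-])c1>>C[C:6](=[CH2:3])/[CH:2]=[N:8]\[N:7]=[CH:5]\c1cccc([N+](=O)[O-])c1` has one bond to make and one to break: H3-C5 forms and H3-C3 breaks. The hydrogen H3 starts on C3, a methyl carbon attached to C6, and ends on C5, the carbon that carries the nitrophenyl ring. Between these two carbons runs a chain of four atoms: C6, C2, N8 and N7. In the reactant, C6 is doubly bonded to C2, N8 carries a formal negative charge, N7 carries a formal positive charge, and N7 is triply bonded to C5. The product redraws this chain. C3-C6 rises to a double bond, C6-C2 drops to a single bond and C2-N8 rises to a double bond, while the triple bond N7-C5 becomes a double bond. The formal charges on N8 and N7 are gone from the drawing of the product, and the nitro group is drawn alike on both sides. As drawn, from left to right, this step is a [1,6] shift of hydrogen from a methyl group, cis to the dipole on the far carbon of the vinyl group, to the nitrile carbon of an N-vinyl nitrile imine, giving an azine. This shift is one of two rival steps of this nitrile imine, and this calculation does not show it to beat the other, ring closure to a 4H-pyrazole.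

The saddle point and the minima on both sides were optimised at B3LYP-D3(BJ)/def2-SVP in gas phase; every other level here is a single point on those geometries. How high does the calculation place the saddle point for this passage of H3, and how far does that number differ from level to level? What reaction energy goes with each level?

Unless something else is named, barriers are counted from the reactant at its lowest located minimum and given in electronic energy, in the gas phase, at B3LYP-D3(BJ)/def2-SVP. A change of basis set alone opens the comparison: going from B3LYP-D3(BJ)/def2-SVP to B3LYP-D3(BJ)/6-31G(d)//B3LYP-D3(BJ)/def2-SVP, in electronic energy in the gas phase, lowers the barrier, counted from the reactant at its lowest located minimum, by 1.5 kcal/mol. A change of functional on the same basis set comes next: going from B3LYP-D3(BJ)/def2-SVP to PBE0-D3(BJ)/def2-SVP//B3LYP-D3(BJ)/def2-SVP, in electronic energy in the gas phase, moves the barrier, counted from the reactant at its lowest located minimum, by 0.5 kcal/mol: the two values count as about the same. The next level keeps that functional and swaps the basis set: going from B3LYP-D3(BJ)/def2-SVP to PBE0-D3(BJ)/def2-TZVP//B3LYP-D3(BJ)/def2-SVP, in electronic energy in the gas phase, moves the barrier, counted from the reactant at its lowest located minimum, by 0.5 kcal/mol: the two values count as about the same. The remaining level brings in a further functional: going from B3LYP-D3(BJ)/def2-SVP to ωB97X-D/def2-TZVP//B3LYP-D3(BJ)/def2-SVP, in electronic energy in the gas phase, moves the barrier, counted from the reactant at its lowest located minimum, by 0.4 kcal/mol: the two values count as about the same. For the passage of H3 from C3 to C5, level after level on the same structures (the saddle point and the minima on both sides, from B3LYP-D3(BJ)/def2-SVP), the barrier in electronic energy above the reactant at its lowest located minimum in the gas phase reads 24.9 kcal/mol at B3LYP-D3(BJ)/def2-SVP, 23.4 kcal/mol at B3LYP-D3(BJ)/6-31G(d), 24.4 kcal/mol at PBE0-D3(BJ)/def2-SVP, 24.4 kcal/mol at PBE0-D3(BJ)/def2-TZVP and 25.3 kcal/mol at ωB97X-D/def2-TZVP.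

The azine `C=C(C)/C=N\N=C\c1cccc([N+](=O)[O-])c1` stands at the far end of the path, and the energy between the two ends has its own value at each level. Five values stand here, in the same order of levels. The series opens with a reaction energy that comes to -20.8 kcal/mol between the reactant and the product, each at its lowest located minimum, in electronic energy at B3LYP-D3(BJ)/def2-SVP in the gas phase. Next comes a reaction energy that comes to -23.4 kcal/mol between the reactant and the product, each at its lowest located minimum, in electronic energy at B3LYP-D3(BJ)/6-31G(d)//B3LYP-D3(BJ)/def2-SVP in the gas phase. The third value is a reaction energy that comes to -19.4 kcal/mol between the reactant and the product, each at its lowest located minimum, in electronic energy at PBE0-D3(BJ)/def2-SVP//B3LYP-D3(BJ)/def2-SVP in the gas phase. The fourth is a reaction energy that comes to -20.7 kcal/mol between the reactant and the product, each at its lowest located minimum, in electronic energy at PBE0-D3(BJ)/def2-TZVP//B3LYP-D3(BJ)/def2-SVP in the gas phase. The series closes with a reaction energy that comes to -25.1 kcal/mol between the reactant and the product, each at its lowest located minimum, in electronic energy at ωB97X-D/def2-TZVP//B3LYP-D3(BJ)/def2-SVP in the gas phase.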